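`COc1ccc([C+]([CH:1]=[CH2:4])[CH:6]=[CH2:9])cc1>>COc1ccc(C2=[CH:6][CH2:9][CH2:4][CH+:1]2)cc1`

`CC(C)(C)[C+]([CH:1]=[CH2:4])[CH:6]=[CH2:9]>>CC(C)(C)C1=[CH:6][CH2:9][CH2:4][CH+:1]1`

The two reactions drawn here belong to one class: read from left to right, each is a 4 pi electrocyclic ring closure of a pentadienyl cation.

Only one thing differs between the two drawings: the group on the unlabelled central carbon, a 4-methoxyphenyl ring in the 4-methoxyphenyl member and a tert-butyl group in the tert-butyl member. Each reactant is a carbocation with its formal positive charge drawn on that central carbon, which carries the group and two vinyl arms. One arm runs through C1 to the terminal methylene C4, the other through C6 to the terminal methylene C9. In the 4-methoxyphenyl member, the methoxy group stands para to the central carbon on the benzene ring. In the tert-butyl member, a carbon with three methyl groups is bonded directly to the central carbon.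

In both reactions one new bond forms, C4-C9, joining the two arm ends, and no bond is drawn as breaking. C4-C1 drops to a single bond, and C6-C9 drops to a single bond. The changed group sits on neither C4 nor C9, nor on a neighbour of either: it hangs on the central carbon, which is bonded to C1 and C6. Each product holds a five-membered carbon ring. There the central carbon, still bearing the group, is double-bonded to C6, C4 and C9 are methylene carbons, and the formal positive charge is drawn on C1.

No lower barrier is named where the two lie within 1.0 kcal/mol; every barrier below is an electronic energy in the gas phase; for either member a barrier is the height above the reactant at its lowest located minimum; the geometries come from B3LYP-D3(BJ)/def2-SVP for both levels.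

At M06-2X/def2-TZVP, the 4-methoxyphenyl member has a barrier of 17.3 kcal/mol and the tert-butyl member one of 7.6 kcal/mol: the tert-butyl member has the lower one, by 9.7 kcal/mol.

The barriers at ωB97M-V/def2-TZVP are 16.3 kcal/mol for the 4-methoxyphenyl member and 6.7 kcal/mol for the tert-butyl member; the gap is 9.6 kcal/mol, and the lower barrier is the tert-butyl member's.

Going from M06-2X/def2-TZVP to ωB97M-V/def2-TZVP, the barrier of the 4-methoxyphenyl member moves by -1.0 kcal/mol, that of the tert-butyl member by -0.9 kcal/mol; taken as the tert-butyl member's barrier less the 4-methoxyphenyl member's, the gap is -9.7 kcal/mol at M06-2X/def2-TZVP and -9.6 kcal/mol at ωB97M-V/def2-TZVP, a move of 0.1 kcal/mol.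

For the 44 pairs counted in this class, which 31 reactions make up, a single barrier moves by a median of 0.9 kcal/mol, the gap of a pair by a median of 0.2 kcal/mol, signs left aside; eight of ten gaps keep within 0.4 kcal/mol; among the 39 pairs with a called gap at M06-2X/def2-TZVP the order is the same at ωB97M-V/def2-TZVP for 37, the other way round for none and too close to call for 2; this pair is one of those counted.

When a further pair of the class is taken up, the estimate of the gap at ωB97M-V/def2-TZVP is the gap at M06-2X/def2-TZVP, to within 0.4 kcal/mol in eight cases of ten; a single barrier is another matter: its median move, 0.9 kcal/mol, is at least twice the gap's, 0.2 kcal/mol; these numbers are on the change of level alone, not on how true either level is.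

This pair's own move of the gap, 0.1 kcal/mol, lies within the 0.4 kcal/mol of eight in ten; the order of the two holds, with the tert-butyl member the lower at M06-2X/def2-TZVP as at ωB97M-V/def2-TZVP.

How often such an estimate holds was counted on some computed cases of the class; for further cases it may hold less often.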